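The bonds to be made and broken carry their atom labels in the reaction as drawn: `O[CH3:3].CC(=O)[N:4]=[C:8]=N>>[H]/N=[C:8](/[NH:4]C(C)=O)[CH2:3]O`. This step is classed by the bonds that change in it: a carbon-carbon bond forms, a hydrogen-nitrogen bond forms, a carbon-hydrogen bond breaks and a carbon-nitrogen double bond becomes a single bond; the other members are steps that start from two molecules, taken from a public data set and computed anew, that share this pattern. In the steps of one class the same bonds change and the same ones share an atom; the members have at most 10 non-hydrogen atoms. One reactant is methanol, whose carbon C3 bears the hydroxyl group and three hydrogens, among them H3. The other reactant is a carbodiimide with an acetyl group on one nitrogen. Its central carbon C8 bears no hydrogen and stands between two double bonds, one to N4 and one to a terminal nitrogen that bears a single hydrogen. N4 is bonded to C8 and to the carbonyl carbon of the acetyl group, and it bears no hydrogen. Neither molecule contains a ring as drawn. The two molecules react at C3 and at the N4-C8 double bond. C3-H3 breaks, and the new N4-H3 bond places that hydrogen on N4. C3 attaches to C8 through the new C3-C8 bond, and N4-C8 drops to a single bond. At the saddle point C3, H3, N4 and C8 form a ring of four atoms. In the product C8 bears a hydroxymethyl group built on C3 beside its two nitrogens, and N4 is an amide nitrogen carrying the former H3 and the acetyl group. On geometries from B3LYP-D3(BJ)/def2-SVP throughout: electronic energies in the gas phase, with barriers from the separated molecules. 72.3 kcal/mol at M06-2X/def2-TZVP, 72.0 kcal/mol at ωB97M-V/def2-TZVP: this step's barrier moves by -0.3 kcal/mol between the two. Among the 76 steps of its class computed alike the median move is -0.9 kcal/mol; between -1.6 kcal/mol and +0.5 kcal/mol lie eight of ten: this step lies inside that span. Here the allowance outweighs the class's median move, -0.9 kcal/mol; for a next step computed alike expect the barrier at ωB97M-V/def2-TZVP within 1.4 kcal/mol of its barrier at M06-2X/def2-TZVP plus the class's median: of the steps counted, eight of ten or more bear that out. If nothing is added, this step's barrier at M06-2X/def2-TZVP is 0.3 kcal/mol off the one at ωB97M-V/def2-TZVP; adding the median gives 71.4 kcal/mol and leaves 0.6 kcal/mol: within the allowance; here the barrier at M06-2X/def2-TZVP taken as it is lies nearer than the sum. The 76 steps counted include this step.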